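`C=[C:4]1[N:2]=[CH:5]N=[C:1]1C`

A methyl group sits on C1 and a methylene end sits on C4 in the reaction `C=[C:4]1[N:2]=[CH:5]N=[C:1]1C>>C=[C:4]=[N:2][CH:5]1N=[C:1]1C`. What changes in this step is this: a carbon-carbon bond forms, a carbon-carbon bond breaks, a carbon-nitrogen single bond becomes a double bond and a carbon-nitrogen double bond becomes a single bond; the class of this step holds steps that start from one molecule, taken from two public data sets and computed anew, that share one pattern of such changes with it. The sorting looks at the changing bonds and at which of them share an atom, at nothing beyond in the molecule; the members hold up to 10 non-hydrogen atoms.

What is the starting molecule? It is a five-membered ring of three carbons and two nitrogens, running from C4 through N2, C5, an unlabelled nitrogen and C1 back to C4. N2 is double-bonded to C5, which bears one hydrogen. The unlabelled nitrogen is double-bonded to C1. C1 and C4 are joined by a single bond, and C4 holds its methylene end by a double bond.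

Which bonds change? C1-C5 forms, a new bond between the carbon with the methyl group and the carbon with the hydrogen. C1-C4 breaks, and the five-membered ring is gone. C4-N2 rises to a double bond, and C5-N2 drops to a single bond. At the saddle point, C1, C4, N2 and C5 form a ring of four atoms.

What is new in the product? A three-membered ring now joins C1, C5 and the unlabelled nitrogen. C5 bears its hydrogen and N2 on that ring, and N2 links it to C4, which now has two double bonds, one to N2 and one to the methylene end.

Measured from the minimum at the reactant end of the path, the two barriers share one level, B3LYP-D3(BJ)/def2-SVP in the gas phase, which also gave geometries and harmonic frequencies; in this class one molecule passes through the saddle point. The energy that vibrations keep at absolute zero, the zero-point energy, differs between starting point and saddle point: that difference is added to the electronic barrier. With zero-point energy the barrier of this step reads 94.9 kcal/mol, in electronic energy 99.1 kcal/mol: they differ by the correction, -4.2 kcal/mol. -2.6 kcal/mol is the median correction over 139 of the class's steps, and -3.7 kcal/mol to -1.7 kcal/mol holds four in five of them; the step told here lies under that range. With only the electronic barrier of a further step in hand: take off 2.6 kcal/mol, keep 1.1 kcal/mol as margin; at least four of five counted steps lay inside. Tried on this step: 99.1 kcal/mol with 2.6 kcal/mol taken off comes to 96.5 kcal/mol; the calculation gives 94.9 kcal/mol: 1.6 kcal/mol off, outside the margin.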